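What could the forecaster see, and what not? It saw the structures and the bonds that change, and no number of the calculation. The reaction as drawn is `CC(C)/[CH:2]=[S+:4]/[O-:8].C[C:5](C1CC1)=[CH2:9]>>CC(C)[C@H:2]1[S:4][O:8][C@:5](C)(C2CC2)[CH2:9]1`. The step drawn here, read from left to right, is a 1,3-dipolar cycloaddition of a sulfine (a thiocarbonyl oxide) to an alkene. Partner A is `CC(C)/[CH:2]=[S+:4]/[O-:8]`, which bears C2, S4 and O8, and partner B is `[CH2:9]=[C:5](C)C1CC1`, which bears C5 and C9. In the drawn product C2, S4, O8, C5 and C9 make up a five-membered ring. C2 bears the isopropyl group, while C5 bears a methyl group and the cyclopropyl group. C9 is the methylene end of the alkene. Two bonds form, C2-C9 and O8-C5.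

The forecaster reasoned that C2 was the more electrophilic end of the dipole. The forecaster judged that C5 could hold positive charge well, with help from the cyclopropyl group. It concluded that C2-C9 should be clearly the shorter of the two forming bonds at the transition state. The forecaster guessed a length for each of them. It thought that sulfines were not strong dipoles and that the alkene lacked an activating group. The forecaster inferred a barrier from this, counted from the complex of the two partners. The forecaster concluded that the transition state would be central.

Now to the calculation, and each of these claims needs its own test. What has to be known at the start is whether one saddle point connects the two ends. The optimised transition state has a single imaginary frequency of 345i cm-1, and along the path the bonds change in one stage. Which atoms carry that motion? C2-C9 makes up 68% of the stretching of the two forming bonds in the imaginary mode, and O8-C5 makes up 32% of the stretching of the two forming bonds in the imaginary mode.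

How long are the forming bonds at that point? The optimised structure has a C2-C9 distance of 2.17 Å at the transition state. The forecast of 2.12 Å for C2-C9 came out 0.05 Å too short, which counts as a hit. What of the bond to oxygen? Here the structure has an O8-C5 distance of 2.39 Å. The forecast of 2.40 Å for O8-C5 came out 0.01 Å too long, which counts as a hit. For scale, the path ends with a C2-C9 distance of 1.53 Å at the product end of the path and an O8-C5 distance of 1.45 Å.

Lengths need a second measure beside them: by bond order is meant the Wiberg bond order in the IAO basis, by charge the IAO charge, at B3LYP-D3(BJ)/def2-SVP. The forming bonds show a bond order of 0.40 for C2-C9 at the transition state and a bond order of 0.21 for O8-C5. The other three bonds that change show a bond order of 1.31 for C2-S4, a bond order of 1.51 for C9-C5 and a bond order of 1.14 for S4-O8. How far has each forming bond come? C2-C9 stands at 40% of its change in bond order, and O8-C5 stands at 23% of its change in bond order. The two forming bonds have made 31% of their change in bond order on average. The step has a synchronicity of 0.73 at the transition state. As to where the saddle point lies on the path, the blind forecast that the transition state would be central does not hold: the transition state is early.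

That leaves the energy, and a convention has to come before any figure: barriers are counted from the complex of the two partners; unless something else is named they are given in free energy (low modes after Grimme, 1 atm), in the gas phase, at ωB97M-V/def2-TZVP//B3LYP-D3(BJ)/def2-SVP. Which pair of frontier orbitals lies closer? The gap from the HOMO of partner B to the LUMO of partner A at B3LYP-D3(BJ)/def2-SVP, 4.7 eV, is smaller than the gap from the HOMO of partner A to the LUMO of partner B at B3LYP-D3(BJ)/def2-SVP, 7.1 eV. What does it cost to bend the partners into their saddle-point shapes? It takes 13.2 kcal/mol of electronic energy to distort partner A into its transition-state shape at B3LYP-D3(BJ)/def2-SVP in the gas phase. It also takes 7.5 kcal/mol of electronic energy to distort partner B into its transition-state shape at B3LYP-D3(BJ)/def2-SVP in the gas phase. Against these costs stands an electronic interaction energy of -14.8 kcal/mol between the two distorted partners at the transition state at B3LYP-D3(BJ)/def2-SVP in the gas phase. Where does the path end? The step as a whole carries a reaction energy in free energy (low modes after Grimme, 1 atm) between the minima at the two ends of the path at ωB97M-V/def2-TZVP//B3LYP-D3(BJ)/def2-SVP in the gas phase that comes to -24.6 kcal/mol. How high is the pass on the way there? A first figure is a barrier of 6.0 kcal/mol in electronic energy above the separated molecules at B3LYP-D3(BJ)/def2-SVP in the gas phase. The figure that answers the question is a barrier of 23.6 kcal/mol in free energy (low modes after Grimme, 1 atm) above the complex of the two partners at ωB97M-V/def2-TZVP//B3LYP-D3(BJ)/def2-SVP in the gas phase. The blind forecast of 25.5 kcal/mol for the barrier in free energy (low modes after Grimme, 1 atm) above the complex of the two partners at ωB97M-V/def2-TZVP//B3LYP-D3(BJ)/def2-SVP in the gas phase came out 1.9 kcal/mol too high, which counts as a hit.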